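`[N-:3]=[N+:2]=[O:4].C1CC[C:1](C2OCCO2)=[CH:6]C1`

Two bonds have to be made here, O4-C6 and N3-C1, and the scheme shows where they go: `[N-:3]=[N+:2]=[O:4].C1CC[C:1](C2OCCO2)=[CH:6]C1>>C1CC[C@:1]2(C3OCCO3)[N:3]=[N:2][O:4][C@@H:6]2C1`. As drawn, from left to right, this step is a 1,3-dipolar cycloaddition of nitrous oxide to an alkene. On the left, N3 is the nitrogen at the end of nitrous oxide, N2 is the middle nitrogen and O4 is the oxygen at the other end, with a negative formal charge on N3 and a positive one on N2. In the six-membered ring of the other molecule, C1 and C6 are the two carbons of the double bond. C1 carries the dioxolane ring, and C6 carries a hydrogen. C1 has no hydrogen on either side of the scheme, and C6 keeps its hydrogen.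

On the right, those formal charges are gone. Each end of the three-atom chain is now tied to one carbon: N3 to C1, and O4 to C6. This gives a five-membered ring made of C1, N3, N2, O4 and C6, fused to the six-membered carbon ring along C6-C1. Two drawn double bonds change as well: C6-C1 drops to a single bond, and O4-N2 drops to a single bond too. The dioxolane ring looks the same on both sides.

A chemist planning this wants the height of the climb next, and the place of its top. Unless something else is named, barriers are counted from the complex of the two partners and given in electronic energy, in the gas phase, at B3LYP-D3(BJ)/def2-SVP. Alongside that, by bond order is meant the Wiberg bond order in the IAO basis.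

The atoms to watch are O4 with C6 and N3 with C1. What do these two pairs look like on the climb, and what does that cost? In the calculation, at 23% of the stretch of the path in which the bonds change, the electronic energy at B3LYP-D3(BJ)/def2-SVP in the gas phase is 24.8 kcal/mol above the complex of the two partners, with O4-C6 at 2.27 Å (bond order 0.15), N3-C1 at 2.25 Å (0.18).

How high is the top of the climb? The calculation finds a barrier of 28.7 kcal/mol in electronic energy above the complex of the two partners at B3LYP-D3(BJ)/def2-SVP in the gas phase. Beside it stands a barrier of 32.3 kcal/mol in electronic energy above the complex of the two partners at ωB97M-V/def2-TZVP//B3LYP-D3(BJ)/def2-SVP in the gas phase.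

Where does the transition state lie? The transition state comes at 44% of the stretch of the path in which the bonds change.

How far has the bond-making come at that point? At the transition state the two forming bonds stand, on average, at 40% of their change in bond order; under 40% counts as early and over 60% as late, so it is central; the per cent of the stretch measures something else, the place on the way. Along the path the bonds change in one stage.

And just beyond the top, what do O4-C6 and N3-C1 look like? Along the path, at 49% of the stretch of the path in which the bonds change, the electronic energy at B3LYP-D3(BJ)/def2-SVP in the gas phase is 28.5 kcal/mol above the complex of the two partners, with O4-C6 at 2.04 Å (bond order 0.38), N3-C1 at 2.00 Å (0.47).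

The path goes on beyond the point at 49% of that stretch: the energy there is still 33.1 kcal/mol above the minimum at the product end of the path. The calculation assigns the step a reaction energy of -4.6 kcal/mol in electronic energy between the minima at the two ends of the path at B3LYP-D3(BJ)/def2-SVP in the gas phase.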